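`CO[C:4](=[CH2:2])/[CH:6]=[CH:5]/C.[CH2:1]=[CH2:9]`

Let us begin with what stays the same in both reactions. One partner is always ethene, `C=C`. The other is a diene whose four chain carbons run C2, C4, C6, C5, with a methoxy group on C4. Here is the reaction of the methyl member with the reacting atoms labelled: `CO[C:4](=[CH2:2])/[CH:6]=[CH:5]/C.[CH2:1]=[CH2:9]>>CO[C:4]1=[CH:6][C@@H:5](C)[CH2:9][CH2:1][CH2:2]1`. Two new bonds form, C2-C1 and C5-C9, and a six-membered ring closes. C4-C6 rises to a double bond, while C2-C4, C6-C5 and C1-C9 each drop to a single bond.

What changes, then? One group, and it sits on C5. The methyl member carries a methyl group there, in `[CH2:2]=[C:4](/[CH:6]=[CH:5]/C)OC`, and the acetoxy member carries an acetoxy group, bonded through its oxygen, in `[CH2:2]=[C:4](/[CH:6]=[CH:5]/OC(C)=O)OC`. Look at what C5 does in the reaction: it gains a bond, C5-C9. The change therefore sits directly on a reacting atom, and C2-C1 forms at the other end of the diene.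

Three questions are open. What does the group do to the barrier? Does it touch C5-C9 alone, or C2-C1 as well? And where does each reaction end?

Take the barrier. Unless something else is named, an energy here is an electronic energy at ωB97M-V/def2-TZVP on geometries from B3LYP-D3(BJ)/def2-SVP in the gas phase, and a barrier is counted from the separated molecules. In the calculation, going from the methyl member to the acetoxy member lowers the barrier in electronic energy above the separated molecules at ωB97M-V/def2-TZVP//B3LYP-D3(BJ)/def2-SVP in the gas phase by 1.7 kcal/mol, from 25.3 kcal/mol to 23.6 kcal/mol.

Now you turn to the two transition states. By bond order is meant the Wiberg bond order in the IAO basis, at B3LYP-D3(BJ)/def2-SVP. Start with the bond at the carbon that carries the group, C5-C9, and set it beside C2-C1. How long are they? In the optimised structures, C2-C1 at the transition state of the methyl member, 2.21 Å, is shorter than C5-C9, 2.26 Å, and C2-C1 at the transition state of the acetoxy member, 2.21 Å, is shorter than C5-C9, 2.25 Å.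

Which of the two new bonds has come further? C2-C1 and C5-C9 are about equally far along at the transition state of the methyl member, and C2-C1 and C5-C9 are about equally far along at the transition state of the acetoxy member. Placing the two members side by side, the two members are about the same in the C2-C1 distance, the C5-C9 distance, the mean share of their change in bond order that the two forming bonds have made and the synchronicity, all at the transition state. Where on the path does the saddle point lie? The transition state is early in both members.

Where does the step end? Each product is a six-membered ring with the methoxy group on C4 and the varied group on C5. For these two ends, the reaction energy in electronic energy between the separate, relaxed molecules of the two sides at ωB97M-V/def2-TZVP//B3LYP-D3(BJ)/def2-SVP in the gas phase for the methyl member, -46.7 kcal/mol, is higher than that for the acetoxy member, -50.5 kcal/mol.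

Set one last pair of computed barriers beside the two you have seen: the barrier in electronic energy above the separated molecules at B3LYP-D3(BJ)/def2-SVP in the gas phase for the methyl member, 19.0 kcal/mol, is higher than that for the acetoxy member, 17.0 kcal/mol.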